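Let us start at the board with what is drawn. On one side we have `COC[CH2:7][OH:5]`: C7 carries the hydroxyl oxygen O5 with its hydrogen H5, it carries the hydrogen H7, and its neighbouring carbon bears the methoxy group. On the other side stands `[CH2:4]=[N:1]c1cccc(C#N)c1`: N1 is double-bonded to the methylene end C4, and N1 sits on an aryl ring with a cyano group in the meta position. With its labels, the step on the board is `COC[CH2:7][OH:5].N#Cc1cccc([N:1]=[CH2:4])c1>>COC[CH:7]=[O:5].N#Cc1cccc([NH:1][CH3:4])c1`.

The step drawn here, read from left to right, is an uncatalysed transfer of two hydrogens from an alcohol to an imine.

H7 has to pass from C7 to C4, and H5 from O5 to N1. H7-C4 and H5-N1 form, while H7-C7 and O5-H5 break; C7-O5 rises to a double bond and C4-N1 drops to a single bond.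

What would one guess from these structures alone? The forecaster reasoned that H5 would begin to move first because it would be aimed at a basic nitrogen lone pair and its motion should cost little. O5 should then gain alkoxide character and H7 should become a better hydride. The hydride transfer to C4 was thought to be the expensive event. The forecaster expected O5-H5 to change before H7-C7, and it pictured the path in two stages: a proton shift, then the hydride jump. The forecaster concluded that the transition state should be central because the proton would be largely across while the hydride was partway over. The forecaster argued that neutral partners with no catalyst and no polar medium would leave the separated charge unstabilised, and it guessed a high barrier.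

Now to the calculation: energies are given in electronic energy at B3LYP-D3(BJ)/def2-SVP in the gas phase and a barrier is counted from the complex of the two partners, unless something else is named. Likewise, the bond orders are of Wiberg's kind, in the IAO basis.

Let us keep our eyes on the four bonds at H5 and H7: 2% into the stretch of the path in which the bonds change, the electronic energy at B3LYP-D3(BJ)/def2-SVP in the gas phase stands at 10.2 kcal/mol above the complex of the two partners; H7-C4 is 1.91 Å long (bond order 0.06), H5-N1 is 1.68 Å long (0.13), H7-C7 is 1.11 Å long (0.88), O5-H5 is 0.99 Å long (0.74).

Where does the transition state lie? 47% of the stretch of the path in which the bonds change lies before the transition state. The blind forecast that the transition state would be central holds: at the transition state the four forming and breaking bonds stand, on average, at 47% of their change in bond order; under 40% counts as early and over 60% as late, so it is central; the per cent of the stretch measures something else, the place on the way.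

How high is it? On these same geometries, the calculation gives a barrier of 33.0 kcal/mol at ωB97M-V/def2-TZVP//B3LYP-D3(BJ)/def2-SVP in the gas phase, in electronic energy, above the complex of the two partners. For the path itself we have a barrier of 26.2 kcal/mol at B3LYP-D3(BJ)/def2-SVP in the gas phase, in electronic energy, above the complex of the two partners. The blind forecast of 34.0 kcal/mol for the barrier in electronic energy above the complex of the two partners at B3LYP-D3(BJ)/def2-SVP in the gas phase turned out 7.8 kcal/mol too high.

Do O5-H5 and H7-C7 change one after the other? The blind forecast that O5-H5 would change before H7-C7 along the path stays open: the calculation does not settle it. As for the shape of the path, the forecast that the path would run in two stages does not hold: the path has a single stage.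

Past the saddle point, we return to the bonds at H5 and H7: 74% into the stretch of the path in which the bonds change, the electronic energy at B3LYP-D3(BJ)/def2-SVP in the gas phase stands at 8.6 kcal/mol above the complex of the two partners; H7-C4 is 1.13 Å long (bond order 0.82), H5-N1 is 1.02 Å long (0.79), H7-C7 is 1.70 Å long (0.12), O5-H5 is 1.59 Å long (0.10). At 74% of that stretch the path is not yet at its end: the energy there lies 21.4 kcal/mol above the minimum at the product end of the path. The whole step has a -12.8 kcal/mol reaction energy at B3LYP-D3(BJ)/def2-SVP in the gas phase, in electronic energy, between the minima at the two ends of the path.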